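Bonds to make and break in `C[N+:2](=[CH2:5])[N-:8]C(=O)C(F)(F)F.C/[CH:4]=[CH:9]\[N+](=O)[O-]>>C[N:2]1[CH2:5][C@@H:4](C)[C@@H:9]([N+](=O)[O-])[N:8]1C(=O)C(F)(F)F`: C5-C4 and N8-C9 form, C5-N2 drops to a single bond, and C4-C9 drops to a single bond. No two atoms bonded on the left side end up unbonded on the right.

As drawn, from left to right, this step is a 1,3-dipolar cycloaddition of an azomethine imine to an alkene.

The left side holds two molecules. One is the azomethine imine `[CH2:5]=[N+:2](C)[N-:8]C(=O)C(F)(F)F`, a chain of C5, N2 and N8 with the formal plus charge on N2 and the formal minus charge on N8. C5 is a methylene end, N2 bears a methyl group, and N8 bears a trifluoroacetyl group through its carbonyl carbon. The other molecule is the alkene `C/[CH:4]=[CH:9]\[N+](=O)[O-]`, drawn with its methyl and nitro groups cis: the methyl group stands on C4 and the nitro group on C9, and each of these carbons has one hydrogen.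

The right side holds one molecule, `C[C@@H:4]1[CH2:5][N:2](C)[N:8](C(=O)C(F)(F)F)[C@@H:9]1[N+](=O)[O-]`, built around a five-membered ring. The methylene end C5 is now tied to the methyl-bearing C4, and the acylated nitrogen N8 to the nitro-bearing C9. C9 therefore carries both a nitrogen of the ring and the nitro group. The formal charges on N2 and N8 are gone. C4 and C9 are stereocentres in the product, each drawn with a defined configuration.

In this class two molecules become one; for both reaction energies the reactant side's energy is taken off the product side's: a difference between the separate, relaxed molecules of the two sides; geometries, harmonic frequencies and energies are all computed at B3LYP-D3(BJ)/def2-SVP in the gas phase; each species counts as an ideal gas at 1 atm, 298.15 K. For this step the calculation gives a reaction energy of -45.2 kcal/mol in electronic energy and of -24.5 kcal/mol in free energy: its correction is +20.7 kcal/mol. By itself the entropy term is +17.3 kcal/mol: of two molecules' translation and rotation only one molecule's is left in the product; the remaining +3.4 kcal/mol of the correction comes from zero-point energy and thermal enthalpy. Over all 22,021 computed steps in which two molecules become one, whatever their class, none larger than 28 non-hydrogen atoms, the median of the corrections is +18.1 kcal/mol and four in five fall between +16.1 kcal/mol and +19.7 kcal/mol; a step of an unknown class can go by this: add 18.1 kcal/mol to its electronic reaction energy, give or take 2.0 kcal/mol. That count is mostly of cycloadditions, though, and a whole class of any kind can lie outside its margin, often at about 15 kcal/mol. The 238 steps counted for this class have their median correction at +18.7 kcal/mol, and four in five of the corrections lie between +17.7 kcal/mol and +19.7 kcal/mol; this step's own correction lies over that range. To estimate the reaction energy in free energy of a further step of this class, add 18.7 kcal/mol to its electronic reaction energy and allow 1.0 kcal/mol (how far that range reaches from its median); both margins are on the correction between the two kinds of energy, neither on the level's own error. For this step the coarser estimate is -27.1 kcal/mol, the computed value -24.5 kcal/mol: 2.6 kcal/mol away, outside the coarser rule's margin of 2.0 kcal/mol. By the class's median, -45.2 kcal/mol plus 18.7 kcal/mol, the estimate for this step is -26.5 kcal/mol: a gap of 2.0 kcal/mol to the computed -24.5 kcal/mol, outside the class's margin of 1.0 kcal/mol; on this step the class's rule is the closer of the two.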